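How does this four-membered ring lose carbon dioxide, and does one of its bonds give way first?

Let us take it slowly and begin with the drawing, `COC[C@:1]1(C)[CH2:4][C:6](=O)[O:8]1>>COC[C:1](C)=[CH2:4].O=[C:6]=[O:8]`. The ring in the reactant, `COC[C@:1]1(C)[CH2:4][C:6](=O)[O:8]1`, has four members. Going round it we meet C1, C4, C6 and O8. C1 carries a methyl group and a methoxymethyl group, and it is bonded to O8 and C4. C4 is a plain methylene group, with C1 on one side and C6 on the other. C6 is a carbonyl carbon: besides its ring bonds to C4 and O8, it holds a doubly bonded oxygen outside the ring. The methoxymethyl group joins C1 through its own methylene carbon, so the ether oxygen stands one carbon away from the ring.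

Now set that beside the products. `[CH2:4]=[C:1](C)COC` keeps the methyl and methoxymethyl groups on C1, and C4 is its methylene end. `O=[C:6]=[O:8]` is carbon dioxide, built from C6, O8 and the carbonyl oxygen. To get there, two ring bonds must break, C4-C6 and C1-O8. C4-C1 rises to a double bond, and O8-C6 rises to a double bond.

That leaves some open questions. Where along the path does the transition state lie? How high is it? And do the two ring bonds break together or one after the other?

To follow those two ring bonds we need their lengths and one further measure: by bond order is meant the Wiberg bond order in the IAO basis. As we walk along the path, energies are given in electronic energy at B3LYP-D3(BJ)/def2-SVP in the gas phase, unless something else is named, and a barrier is counted from the minimum at the reactant end of the path.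

Start by looking at the two ring bonds: 1% into the stretch of the path in which the bonds change, the electronic energy at B3LYP-D3(BJ)/def2-SVP in the gas phase stands at 6.5 kcal/mol above the minimum at the reactant end of the path; C4-C6 is 1.51 Å long (bond order 0.94), C1-O8 is 1.66 Å long (0.78).

Next we look for the top of the path. The transition state comes at 53% of the stretch of the path in which the bonds change, and judged by how far the bond changes have come, the transition state is central. How high is that top? The calculation arrives at a barrier in electronic energy above the minimum at the reactant end of the path at B3LYP-D3(BJ)/def2-SVP in the gas phase that comes to 33.8 kcal/mol. Beside it stands a barrier in electronic energy above the minimum at the reactant end of the path at ωB97M-V/def2-TZVP//B3LYP-D3(BJ)/def2-SVP in the gas phase that comes to 38.7 kcal/mol.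

Now return to the two ring bonds and ask how they share the work. Along the path the bonds change in one stage. Within that stage, along the path C1-O8 changes before C4-C6. C1-O8 reaches half of its change at 36% of the stretch of the path in which the bonds change, and C4-C6 reaches half of its change at 60% of that stretch.

Then comes the product end of the path, where the alkene and carbon dioxide are parting. What remains of the two ring bonds there? 96% into the stretch of the path in which the bonds change, the electronic energy at B3LYP-D3(BJ)/def2-SVP in the gas phase stands at 10.2 kcal/mol above the minimum at the reactant end of the path; C4-C6 is 2.24 Å long (bond order 0.10), C1-O8 is 2.48 Å long (0.01).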